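Which bonds have to be made and broken in `C(Sc1ccccc1)[C@H]1O[C@H](C[C@@H]1[NH2+:3][C@@:9](Oc1ccccc1)([O-:5])OC(C)(C)C)n1cc(C)c([nH]c1=O)=O.[nH:7]1[c:6](=[O:4])cccc1>>O(c1ccccc1)[C@:9](OC(C)(C)C)([NH:3][C@H]1C[C@@H](O[C@@H]1CSc1ccccc1)n1cc(c([nH]c1=O)=O)C)[OH:5].[c:6]1([OH:4])cccc[n:7]1`? O5-H7 and H3-O4 form; N3-H3 and N7-H7 break. In kind, the step is a proton relay through 2-pyridone that turns a zwitterionic tetrahedral adduct into the neutral form.

Now read the atoms off the drawing. In the substrate, N3 carries a formal positive charge and bears H3. N3 is bonded to a ring carbon and to C9. C9 bears O5, with its formal negative charge, along with a phenoxy group and a tert-butoxy group. In the pyridone, N7 bears H7 and is bonded to C6, and C6 carries O4 as a carbonyl oxygen. Each molecule gives up one hydrogen and takes the other's: H3 passes from N3 to O4, and H7 passes from N7 to O5. O4-C6 is drawn double in the pyridone and single in the hydroxypyridine, so it becomes a single bond.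

What has to be known now? At the saddle point, does each hydrogen stand nearer its old partner or its new one? Have the two transfers come equally far? And what does the step cost?

For the bonds, GFN2-xTB yielded the Wiberg bond orders. Take the two that must break. The reactants have N3-H3 at 1.06 Å at the path's reactant end and N7-H7 at 1.04 Å at the path's reactant end. What do these two look like at the transition state? N7-H7 in the transition structure, 1.09 Å, is shorter than N3-H3, 1.33 Å. And how much bonding remains in them? The calculation gives an N3-H3 bond order of 0.39 at the transition state and an N7-H7 bond order of 0.70.

Then the two that must form. O5-H7 at the saddle point, 1.49 Å, is longer than H3-O4, 1.18 Å. The products have O5-H7 at 1.00 Å at the path's end and H3-O4 at 0.99 Å at the end of the path. What bonding do these two show at the saddle point? The computed structure has an O5-H7 bond order of 0.19 at the saddle and an H3-O4 bond order of 0.47.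

What of the two carbon-oxygen bonds beside the transfers? The same structure has a C9-O5 bond order of 1.22 and an O4-C6 bond order of 1.33.

Now the energies: gas-phase electronic energy is meant, counted from the starting minimum, except where stated; in that minimum the molecules lie together as one complex. The source of both energies and geometries is OrbMol v2, which is a neural network potential. How high is the saddle point? The step has a barrier of 4.2 kcal/mol. And on which side of the reactants do the products lie? The calculation returns a reaction energy of -3.7 kcal/mol, from start to end of the path, where the products stay together as one complex. The barrier rests on a single initial conformer. The potential was trained to match ωB97M-V in def2-TZVPD. The energy of the saddle point was lowered by three tenths of a kcal/mol, to agree with DFT on similar steps.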